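`C[C:10](=[CH2:3])/[CH:4]=[CH:8]\[CH:9]=[CH:2]/[CH2:7]c1ccccc1`

At one end of the chain, C7 carries the hydrogen H7 and a phenyl group, and it is joined to C2. At the other end, C3 is a terminal methylene carbon double-bonded to C10, and C10 also bears a methyl group. Three double bonds lie along the chain between these ends: C10-C3, C8-C4 and C2-C9. The step as drawn is `C[C:10](=[CH2:3])/[CH:4]=[CH:8]\[CH:9]=[CH:2]/[CH2:7]c1ccccc1>>C/[C:10]([CH3:3])=[CH:4]/[CH:8]=[CH:9]\[CH:2]=[CH:7]/c1ccccc1`. The step drawn here, read from left to right, is a [1,7]-sigmatropic hydrogen shift. The bond H7-C3 forms and the bond H7-C7 breaks. In the drawn structures, C10-C3, C8-C4 and C2-C9 each drop to a single bond, while C4-C10, C9-C8 and C7-C2 each rise to a double bond. C3 becomes part of a methyl group, so C10 carries two methyl groups in the product, and C7 ends up in a double bond attached to the phenyl ring.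

The forecaster reasoned that the phenyl group on C7 would delocalize the partial radical or partial charge developing at that carbon and lower the barrier. It argued that the product should gain from a conjugated chain reaching into the phenyl ring. The forecaster thought that a trisubstituted double bond in place of the terminal methylene should stabilize the product as well. From these two gains the step was expected to run clearly downhill.

How high is the climb? What follows is electronic energy at ωB97M-V/def2-TZVP on geometries from B3LYP-D3(BJ)/def2-SVP in the gas phase wherever nothing else is named, with each barrier counted from the reactant at its lowest located minimum. The calculation finds a 23.6 kcal/mol barrier in electronic energy above the reactant at its lowest located minimum at ωB97M-V/def2-TZVP//B3LYP-D3(BJ)/def2-SVP in the gas phase. The blind forecast of 23.0 kcal/mol for the barrier in electronic energy above the reactant at its lowest located minimum at ωB97M-V/def2-TZVP//B3LYP-D3(BJ)/def2-SVP in the gas phase came out 0.6 kcal/mol too low, which counts as a hit. Zero-point energy comes next, with a 20.4 kcal/mol barrier in electronic energy with zero-point energy above the reactant at its lowest located minimum at ωB97M-V/def2-TZVP//B3LYP-D3(BJ)/def2-SVP in the gas phase. Going from electronic energy to electronic energy with zero-point energy at B3LYP-D3(BJ)/def2-SVP in the gas phase lowers the barrier, counted from the reactant at its lowest located minimum, by 3.1 kcal/mol. For enthalpy, the saddle point stands at a 19.7 kcal/mol barrier in enthalpy above the reactant at its lowest located minimum at ωB97M-V/def2-TZVP//B3LYP-D3(BJ)/def2-SVP in the gas phase. Going from electronic energy to enthalpy at B3LYP-D3(BJ)/def2-SVP in the gas phase lowers the barrier, counted from the reactant at its lowest located minimum, by 3.9 kcal/mol. The harmonic free energy brings a 23.7 kcal/mol barrier in free energy (harmonic, 1 atm) above the reactant at its lowest located minimum at ωB97M-V/def2-TZVP//B3LYP-D3(BJ)/def2-SVP in the gas phase. Going from electronic energy to free energy (harmonic, 1 atm) at B3LYP-D3(BJ)/def2-SVP in the gas phase moves the barrier, counted from the reactant at its lowest located minimum, by 0.1 kcal/mol, which counts as about the same. Low modes after Grimme bring a 22.2 kcal/mol barrier in free energy (low modes after Grimme, 1 atm) above the reactant at its lowest located minimum at ωB97M-V/def2-TZVP//B3LYP-D3(BJ)/def2-SVP in the gas phase. Going from electronic energy to free energy (low modes after Grimme, 1 atm) at B3LYP-D3(BJ)/def2-SVP in the gas phase lowers the barrier, counted from the reactant at its lowest located minimum, by 1.4 kcal/mol.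

The standard state of a free energy is the reference to which each species is pinned: a fixed pressure for a gas, a fixed concentration for a dissolved species. Referred to a fixed concentration, the harmonic treatment has a 23.7 kcal/mol barrier in free energy (harmonic, 1 M) above the reactant at its lowest located minimum at ωB97M-V/def2-TZVP//B3LYP-D3(BJ)/def2-SVP in the gas phase. The low-mode treatment on that same reference has a 22.2 kcal/mol barrier in free energy (low modes after Grimme, 1 M) above the reactant at its lowest located minimum at ωB97M-V/def2-TZVP//B3LYP-D3(BJ)/def2-SVP in the gas phase.

The count can also start from the end of the path itself, and there the calculation arrives at a 20.7 kcal/mol barrier in electronic energy above the minimum at the reactant end of the path at ωB97M-V/def2-TZVP//B3LYP-D3(BJ)/def2-SVP in the gas phase.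

Where does the step lead? The path ends with a reaction energy in electronic energy between the minima at the two ends of the path at ωB97M-V/def2-TZVP//B3LYP-D3(BJ)/def2-SVP in the gas phase that comes to -4.5 kcal/mol. Its two minima also show a reaction energy in electronic energy between the minima at the two ends of the path at B3LYP-D3(BJ)/def2-SVP in the gas phase that comes to -7.0 kcal/mol. The two sides show a reaction energy in electronic energy between the separate, relaxed molecules of the two sides at ωB97M-V/def2-TZVP//B3LYP-D3(BJ)/def2-SVP in the gas phase that comes to -5.8 kcal/mol. The blind forecast of -10.0 kcal/mol for the reaction energy in electronic energy between the separate, relaxed molecules of the two sides at ωB97M-V/def2-TZVP//B3LYP-D3(BJ)/def2-SVP in the gas phase came out 4.2 kcal/mol too low.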